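In `c1cncc(C[C:2]#[CH:4])c1.C[S:7][OH:8]>>C[S@:7]([C:2](Cc1cccnc1)=[CH2:4])=[O:8]`, the alkyne carbon C4 at the end of the chain carries one hydrogen, and its neighbour C2 carries a methylene group that links it to a pyridine ring; in the other molecule, S7 carries a methyl group and O8, and O8 carries H8. The step drawn here, read from left to right, is a syn addition of a sulfenic acid to an alkyne over five centres, giving the vinyl sulfoxide.

The left side holds two molecules. `[CH:4]#[C:2]Cc1cccnc1` is a terminal alkyne whose methylene group stands on the ring carbon meta to the ring nitrogen. `C[S:7][OH:8]` is methanesulfenic acid, its sulfur bearing a hydroxyl group. The right side holds one molecule, `[CH2:4]=[C:2](Cc1cccnc1)[S@@:7](C)=[O:8]`, in which S7 bears the methyl group, C2 and O8, and the drawing fixes the configuration at this sulfur. On the product side, C2-S7 and C4-H8 are new bonds, and O8-H8 is lost: H8 passes from O8 to C4. C4-C2 is drawn as a triple bond on the left and as a double bond on the right. C4 ends the chain as a methylene carbon with two hydrogens, the former H8 and the one it had. C2 carries S7, C4 and the methylene group towards the ring, and no hydrogen. On the right, O8 is bonded to S7 alone, by a bond drawn double.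

All energies are electronic energies in the gas phase; the geometries come from B3LYP-D3(BJ)/def2-SVP and stay the same at both levels; by reaction energy is meant the difference between the separate, relaxed molecules of the two sides. At B3LYP-D3(BJ)/def2-SVP this step's reaction energy is -29.3 kcal/mol; at ωB97M-V/def2-TZVP it is -32.2 kcal/mol, a shift of -2.9 kcal/mol. Within the class, over 289 counted steps, the median shift is -4.4 kcal/mol, with eight of ten between -5.1 kcal/mol and -2.8 kcal/mol; among those counted, this step lies inside that span. For a further step in this class, the estimate of the reaction energy at ωB97M-V/def2-TZVP is the value at B3LYP-D3(BJ)/def2-SVP less 4.4 kcal/mol, usually to within 1.6 kcal/mol (how far the span above reaches from its median); that margin is on the change of level alone. On this step: -29.3 kcal/mol less 4.4 kcal/mol gives -33.7 kcal/mol, against -32.2 kcal/mol at ωB97M-V/def2-TZVP, 1.5 kcal/mol away, inside the margin.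

How often such an estimate holds was counted on some computed cases of the class; for further cases it may hold less often.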